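The step as drawn is `C[Si](C)(C)O[C:1]1=[CH:4]C[CH:5]=[CH:9]1.N#C[C:7]#[CH:8]>>C[Si](C)(C)O[C:1]1=[CH:9][C@@H:5]2C[C@H:4]1[C:7](C#N)=[CH:8]2`. The five-membered ring carries a trimethylsilyloxy group on C1. C4 is bonded to C1 and bears hydrogen. C5 also bears hydrogen and is double-bonded to C9, which is bonded to C1. A methylene carbon links C4 and C5. In the other molecule, a cyano group sits on C7 and hydrogen on C8.

Which bonds change? C4-C7 forms and C5-C8 forms, so the carbon that bears the cyano group joins the ring carbon next to C1. C1-C9 rises to a double bond, while C4-C1 and C9-C5 each drop to a single bond. The triple bond C7-C8 ends as a double bond in the product. The methylene carbon becomes a bridge of one carbon between C4 and C5, and the oxygen stays on C1.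

The step drawn here, read from left to right, is a Diels-Alder reaction with an alkyne as the dienophile.

Where does the saddle point of this step come from? At the saddle point the reacting atoms form a ring of six atoms. This saddle point and the minima on both sides were optimised at B3LYP-D3(BJ)/def2-SVP. Every other level here is a single point on those geometries.

What does going from the geometry's own level to each of the others do to the barrier? The level is B3LYP-D3(BJ)/def2-SVP in the gas phase, the energies are given in electronic energy and a barrier is counted from the separated molecules, unless something else is named. The same functional with another basis set comes first: from B3LYP-D3(BJ)/def2-SVP to B3LYP-D3(BJ)/def2-TZVP//B3LYP-D3(BJ)/def2-SVP the barrier, counted from the separated molecules, rises by 3.3 kcal/mol; both barriers are in electronic energy in the gas phase. The next level differs in both functional and basis set: from B3LYP-D3(BJ)/def2-SVP to M06-2X/6-31G(d)//B3LYP-D3(BJ)/def2-SVP the barrier, counted from the separated molecules, rises by 3.6 kcal/mol; both barriers are in electronic energy in the gas phase. Keeping that functional and taking another basis set, from B3LYP-D3(BJ)/def2-SVP to M06-2X/def2-TZVP//B3LYP-D3(BJ)/def2-SVP the barrier, counted from the separated molecules, rises by 7.0 kcal/mol; both barriers are in electronic energy in the gas phase. Another functional on that same basis set comes next: from B3LYP-D3(BJ)/def2-SVP to PBE0-D3(BJ)/def2-TZVP//B3LYP-D3(BJ)/def2-SVP the barrier, counted from the separated molecules, moves by 0.0 kcal/mol: the two values count as about the same; both barriers are in electronic energy in the gas phase. The remaining level has a functional and a basis set of its own: from B3LYP-D3(BJ)/def2-SVP to ωB97X-D/6-311+G(d,p)//B3LYP-D3(BJ)/def2-SVP the barrier, counted from the separated molecules, rises by 6.4 kcal/mol; both barriers are in electronic energy in the gas phase.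

How high is the barrier itself at each of these levels? On the geometries optimised at B3LYP-D3(BJ)/def2-SVP, the saddle point's and those of the minima on both sides, the barrier in electronic energy above the separated molecules in the gas phase comes to 8.5 kcal/mol at B3LYP-D3(BJ)/def2-SVP, 11.8 kcal/mol at B3LYP-D3(BJ)/def2-TZVP, 12.1 kcal/mol at M06-2X/6-31G(d), 15.5 kcal/mol at M06-2X/def2-TZVP, 8.5 kcal/mol at PBE0-D3(BJ)/def2-TZVP and 14.9 kcal/mol at ωB97X-D/6-311+G(d,p).

And what of the reaction energy, taken from the two starting molecules to the bridged product? The geometry's own level assigns the step a reaction energy of -40.0 kcal/mol in electronic energy between the separate, relaxed molecules of the two sides at B3LYP-D3(BJ)/def2-SVP in the gas phase. With the same functional and the other basis set, the calculation arrives at a reaction energy of -33.6 kcal/mol in electronic energy between the separate, relaxed molecules of the two sides at B3LYP-D3(BJ)/def2-TZVP//B3LYP-D3(BJ)/def2-SVP in the gas phase. The next two levels share one functional, and the first of them gives a reaction energy of -43.1 kcal/mol in electronic energy between the separate, relaxed molecules of the two sides at M06-2X/6-31G(d)//B3LYP-D3(BJ)/def2-SVP in the gas phase. Its partner gives a reaction energy of -36.8 kcal/mol in electronic energy between the separate, relaxed molecules of the two sides at M06-2X/def2-TZVP//B3LYP-D3(BJ)/def2-SVP in the gas phase. The level that comes next assigns a reaction energy of -45.5 kcal/mol in electronic energy between the separate, relaxed molecules of the two sides at PBE0-D3(BJ)/def2-TZVP//B3LYP-D3(BJ)/def2-SVP in the gas phase. The remaining level yields a reaction energy of -41.5 kcal/mol in electronic energy between the separate, relaxed molecules of the two sides at ωB97X-D/6-311+G(d,p)//B3LYP-D3(BJ)/def2-SVP in the gas phase.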